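`CS[C:3]([O:9][C@@H:7](CC1OCCO1)[CH2:4]C)=[S:2]>>C/[CH:4]=[CH:7]\CC1OCCO1.CS[C:3](=[O:9])[SH:2]`

`COC(=O)CC[C@@H:7]([CH2:4]C)[O:9][C:3](SC)=[S:2]>>COC(=O)CC/[CH:7]=[CH:4]\C.CS[C:3](=[O:9])[SH:2]`

The pair shown is made of two reactions of a single class: each time, from left to right as drawn, a Chugaev elimination.

The single change between the two structures lies on the methylene carbon attached to C7: in the 1,3-dioxolan-2-yl member that carbon carries a 1,3-dioxolan-2-yl ring, and in the (methoxycarbonyl)methyl member it carries a (methoxycarbonyl)methyl group. On the left-hand side of each reaction stands one molecule, an ester in which O9 joins C7 to the thiocarbonyl carbon C3. C3 also bears S2 and a methylthio group, and C4, next to C7, bears a methyl group and H4. On the right-hand side stand two molecules: an alkene that carries the changed group, and a small molecule in which C3 holds O9, S2 with the former H4 on it, and the methylthio group. H4-S2 forms. H4-C4 breaks, and C7-O9 breaks. C4-C7 rises to a double bond, O9-C3 rises to a double bond, and C3-S2 drops to a single bond. On both sides the methylene carbon stands between the changed group and C7, so the group is on no atom whose bonds change and next to none.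

Lower means further towards the negative; at 1.0 kcal/mol or less apart, two reaction energies are too close to call; the structures of reactants and products were optimised once, in the gas phase, and both media use them; what is compared throughout is the electronic reaction energy at B3LYP-D3(BJ)/def2-SVP; right-hand side less left-hand side, taken between the separate, relaxed molecules of the two sides: that is either member's reaction energy.

Taken in the gas phase, the reaction energy is 16.8 kcal/mol in the 1,3-dioxolan-2-yl member's case and 18.2 kcal/mol in the (methoxycarbonyl)methyl member's; the two differ by 1.4 kcal/mol, with the 1,3-dioxolan-2-yl member the lower.

In a conductor-like polarizable continuum model of acetonitrile the reaction energy of the 1,3-dioxolan-2-yl member is 15.7 kcal/mol and that of the (methoxycarbonyl)methyl member 17.3 kcal/mol: a difference of 1.6 kcal/mol, and the 1,3-dioxolan-2-yl member lies lower.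

Subtracting the 1,3-dioxolan-2-yl member's reaction energy from the (methoxycarbonyl)methyl member's gives the energy of a formal exchange: the (methoxycarbonyl)methyl member's reaction forwards, the 1,3-dioxolan-2-yl member's backwards.

The step from the gas phase to the conductor-like model of acetonitrile changes the reaction energy of the 1,3-dioxolan-2-yl member by -1.1 kcal/mol and that of the (methoxycarbonyl)methyl member by -0.9 kcal/mol; the difference was +1.4 kcal/mol and becomes +1.6 kcal/mol: a change of 0.2 kcal/mol.

The count for this class covers 124 pairs built from 141 reactions: a reaction energy shifts by 1.2 kcal/mol in the median, a difference by 0.6 kcal/mol (sizes only); eight in ten differences change by 1.2 kcal/mol at most; ranking is possible in the gas phase for 96 pairs: in the conductor-like model of acetonitrile the ranking comes out the same in 84, opposite in none, too close to call in 12; the pairs counted for the class include this pair.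

On a further pair from this class, carry the difference in the gas phase over unchanged; eight times out of ten the difference in the conductor-like model of acetonitrile lies within 1.2 kcal/mol of that; the lower member stays the lower in 84 of 96 pairs that can be ranked; single reaction energies are shifted at least twice as much, 1.2 kcal/mol against 0.6 kcal/mol in the median; whether the continuum model is right in itself, these counts do not say.

This pair's own difference changes by 0.2 kcal/mol between the two settings, within the rule's 1.2 kcal/mol; the ranking is the same both times: the 1,3-dioxolan-2-yl member lies lower in the gas phase and in the conductor-like model of acetonitrile.

How often such an estimate holds was counted on some computed cases of the class; for further cases it may hold less often.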